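`COC(=O)C[C:9]#[N+:6][S-:2].c1csc([CH:7]=[CH2:1])c1`

C9-C1 and S2-C7 are the two bonds to make in `COC(=O)C[C:9]#[N+:6][S-:2].c1csc([CH:7]=[CH2:1])c1>>COC(=O)C[C:9]1=[N:6][S:2][C@@H:7](c2cccs2)[CH2:1]1`. Nothing breaks outright. C1-C7 drops to a single bond. C9-N6, drawn triple on the left, stands double on the right.

Look at the two molecules on the left. N6 carries the formal plus charge and S2 the formal minus, and C9 carries a methylene with the methyl ester on it. In the other molecule C7 bears the thiophene ring and C1 is the methylene end of the alkene. The drawing joins C9 to C1 and S2 to C7. The step drawn here, read from left to right, is a 1,3-dipolar cycloaddition of a nitrile sulfide to an alkene.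

The product has a five-membered ring. Its members in order are C9, N6, S2, C7 and C1. The thiophene stays on C7 and the ester arm stays on C9.

The saddle point and the minima on both sides were optimised at B3LYP-D3(BJ)/def2-SVP in the gas phase. B3LYP-D3(BJ)/6-31G(d) and M06-2X/6-31G(d) are single points on those structures.

What I want from such a calculation is plain. How high is the barrier between these two molecules? And how far does that number differ from one level to the next? For what comes next, unless something else is named, an energy here is an electronic energy at B3LYP-D3(BJ)/def2-SVP in the gas phase, and a barrier is counted from the separated molecules.

Take the shifts ahead of the barriers. The first single point swaps the basis set alone. Going from B3LYP-D3(BJ)/def2-SVP to B3LYP-D3(BJ)/6-31G(d)//B3LYP-D3(BJ)/def2-SVP, in electronic energy in the gas phase, moves the barrier, counted from the separated molecules, by 0.1 kcal/mol, which counts as about the same. The next level carries a new functional on that same basis set. Going from B3LYP-D3(BJ)/def2-SVP to M06-2X/6-31G(d)//B3LYP-D3(BJ)/def2-SVP, in electronic energy in the gas phase, raises the barrier, counted from the separated molecules, by 6.1 kcal/mol.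

Now the barriers themselves. Keeping the structures of the saddle point and of the minima on both sides as B3LYP-D3(BJ)/def2-SVP gave them, the barrier in electronic energy above the separated molecules in the gas phase is 0.0 kcal/mol at B3LYP-D3(BJ)/def2-SVP, 0.1 kcal/mol at B3LYP-D3(BJ)/6-31G(d) and 6.0 kcal/mol at M06-2X/6-31G(d).

There is a second starting point, the complex of the two partners. How high is the saddle point for a pair already sitting together? The calculation arrives at a 13.0 kcal/mol barrier in electronic energy above the complex of the two partners at B3LYP-D3(BJ)/def2-SVP in the gas phase. The single point with the other basis set comes to a 12.4 kcal/mol barrier in electronic energy above the complex of the two partners at B3LYP-D3(BJ)/6-31G(d)//B3LYP-D3(BJ)/def2-SVP in the gas phase. Counted from the complex of the two partners the barrier in electronic energy at B3LYP-D3(BJ)/def2-SVP in the gas phase is 13.0 kcal/mol higher than counted from the separated molecules. One caution: in a basis of this size each partner borrows the other's basis functions once the two are close, which lowers the complex and the transition state by a few kcal/mol against the separated molecules (basis-set superposition).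

What remains is the other end of the path, the product against the two starting molecules. At the level of the geometry, the step ends with a reaction energy of -46.0 kcal/mol in electronic energy between the separate, relaxed molecules of the two sides at B3LYP-D3(BJ)/def2-SVP in the gas phase. The first single point comes to a reaction energy of -46.6 kcal/mol in electronic energy between the separate, relaxed molecules of the two sides at B3LYP-D3(BJ)/6-31G(d)//B3LYP-D3(BJ)/def2-SVP in the gas phase. The remaining single point comes to a reaction energy of -50.7 kcal/mol in electronic energy between the separate, relaxed molecules of the two sides at M06-2X/6-31G(d)//B3LYP-D3(BJ)/def2-SVP in the gas phase.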